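`[CH2:2]=[NH+:9][CH2-:1].CCC[CH:3]=[CH2:8]>>CCC[C@H:3]1[CH2:1][NH:9][CH2:2][CH2:8]1`

`[CH2:2]=[NH+:9][CH2-:1].CC(C)(C)[CH:3]=[CH2:8]>>CC(C)(C)[C@H:3]1[CH2:1][NH:9][CH2:2][CH2:8]1`

Taken from left to right as drawn, the one reaction is a 1,3-dipolar cycloaddition of an azomethine ylide to an alkene and so is the other.

Same in both reactions: the left-hand side holds two molecules, the azomethine ylide, with C2 double-bonded to N9, a positive charge on N9 and a negative charge on C1, and an alkene with its double bond between C3 and C8, C8 being a bare methylene end. The right-hand side holds one neutral molecule, a saturated five-membered ring running C3, C1, N9, C2, C8. C2-C8 forms and C1-C3 forms, two new bonds. No bond breaks as drawn: C2-N9 drops to a single bond, and C8-C3 drops to a single bond. The one group changed sits on C3: a propyl chain in the propyl member, a tert-butyl group in the tert-butyl member. On the left-hand side it is on the alkene carbon C3, on the right-hand side on the ring carbon C3, so on both sides it stands directly on an atom whose bonds change.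

For both members the reaction energy is taken between the separate, relaxed molecules of the two sides, right-hand side less left-hand side; reactants and products keep the structures optimised at B3LYP-D3(BJ)/def2-SVP, at whichever level their energy is computed; lower means further towards the negative; at 1.0 kcal/mol or less apart, two reaction energies are too close to call; gas phase and electronic energy are common to the four reaction energies.

At B3LYP/def2-SVP, -60.2 kcal/mol is computed as the reaction energy of the propyl member, -58.3 kcal/mol as that of the tert-butyl member, so that the propyl member lies 1.9 kcal/mol lower.

At B3LYP-D3(BJ)/def2-SVP the propyl member shows a reaction energy of -65.7 kcal/mol, the tert-butyl member one of -65.5 kcal/mol: too close to call, the difference being 0.2 kcal/mol.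

On paper, the tert-butyl member's reaction forwards and the propyl member's backwards add up to an exchange, whose energy is the tert-butyl member's reaction energy less the propyl member's.

On going from B3LYP/def2-SVP to B3LYP-D3(BJ)/def2-SVP the reaction energy of the propyl member shifts by -5.5 kcal/mol, the one of the tert-butyl member by -7.2 kcal/mol; the difference between the two changes by 1.7 kcal/mol, from +1.9 kcal/mol to +0.2 kcal/mol.

The count for this class covers 381 pairs built from 354 reactions: one reaction energy shifts by 7.8 kcal/mol and a pair's difference by 0.7 kcal/mol (median sizes); in eight pairs out of ten the difference changes by 1.3 kcal/mol at most; a lower member can be named at B3LYP/def2-SVP in 302 pairs: at B3LYP-D3(BJ)/def2-SVP the same member is lower in 269, the other in 2, and the call is too close in 31; this pair was itself counted.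

On a further pair from this class, the difference at B3LYP/def2-SVP is kept as the estimate at B3LYP-D3(BJ)/def2-SVP, with 1.3 kcal/mol either way covering eight cases out of ten; the lower member stays the lower in 269 of 302 pairs that can be ranked; one reaction energy alone shifts by 7.8 kcal/mol in the median, at least double the 0.7 kcal/mol of a difference; the 1.3 kcal/mol reflects how the differences scatter, not how accurate either level is.

The rule, applied to this pair, misses by 1.7 kcal/mol, outside the 1.3 kcal/mol allowed; the propyl member lies lower at B3LYP/def2-SVP, while at B3LYP-D3(BJ)/def2-SVP no lower member can be named.

How often such an estimate holds was counted on some computed cases of the class; for further cases it may hold less often.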